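Trust the drawing first. The step as drawn is `F[C:6]F.CC[C:4](C)=[CH2:5]>>CC[C@@:4]1(C)[C:6](F)(F)[CH2:5]1`. C6 carries two fluorine atoms and no other group. C4 carries a methyl group and an ethyl group and is double-bonded to C5, a methylene end with only its two hydrogens. The two alkene carbons are thus unequal as drawn: C4 has two carbon substituents, C5 has none.

The step drawn here, read from left to right, is an addition of a singlet carbene to an alkene (cyclopropanation).

Two bonds form, C6-C5 and C6-C4, and they close a three-membered ring of C4, C5 and C6. C5-C4 drops to a single bond. C6 is drawn with two bonds, both to fluorine, and ends with four. In the product C4 keeps its methyl and ethyl groups, C6 keeps both fluorine atoms, C5 is the ring's methylene, and the drawing fixes one configuration at C4. No atom leaves: the product holds every atom of both reactants. That much is certain, yet it gives only the two ends of the path. The route has to come from the calculation, whose terms come next.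

Unless something else is named, an energy here is an electronic energy at B3LYP-D3(BJ)/def2-SVP in the gas phase, and a barrier is counted from the complex of the two partners. The bond orders are of Wiberg's kind, in the IAO basis.

Where do C5 and C4 stand from C6 near the start of the stretch? At 1% of the stretch of the path in which the bonds change the electronic energy at B3LYP-D3(BJ)/def2-SVP in the gas phase is 0.6 kcal/mol above the complex of the two partners, with C6-C5 at 2.59 Å (bond order 0.11), C6-C4 at 2.90 Å (0.08).

Where does the transition state lie? The transition state comes at 37% of the stretch of the path in which the bonds change.

How much of their change in bond order have the two forming bonds made there? The two forming bonds have made 37% of their change in bond order at the transition state, on average: by that measure (under 40% early, over 60% late) it is early; where it lies on the way, in per cent of the stretch, is another measure.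

And how high is that saddle point? The climb comes out as a barrier in electronic energy above the complex of the two partners at B3LYP-D3(BJ)/def2-SVP in the gas phase that comes to 3.7 kcal/mol. Beside it stands a barrier in electronic energy above the complex of the two partners at ωB97M-V/def2-TZVP//B3LYP-D3(BJ)/def2-SVP in the gas phase that comes to 9.1 kcal/mol.

The path has a single stage.

Look again at C6, the atom that has to end up bonded to both C5 and C4. What do C6-C5 and C6-C4 look like further along the stretch? At 50% of the stretch of the path in which the bonds change the electronic energy at B3LYP-D3(BJ)/def2-SVP in the gas phase is 2.0 kcal/mol above the complex of the two partners, with C6-C5 at 1.76 Å (bond order 0.68), C6-C4 at 2.46 Å (0.45).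

Still, at 50% of that stretch the path is not yet at its end: the energy there lies 53.0 kcal/mol above the minimum at the product end of the path. The calculation finds a reaction energy in electronic energy between the minima at the two ends of the path at B3LYP-D3(BJ)/def2-SVP in the gas phase that comes to -51.0 kcal/mol.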